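The forecaster saw the structures, the bonds that change, the level, the medium and what was asked; it saw no number of the calculation. Partner A is `O=[C:6]=[CH:5]Br`, which bears C5 and C6, and partner B is `[O:7]=[CH:1]CC(F)F`, which bears C1 and O7. In partner A, C6 is the central carbon of a cumulated chain, double-bonded to oxygen on one side and to C5 on the other, and C5 carries bromine and one hydrogen. In partner B, C1 is the aldehyde carbon, double-bonded to O7 and bearing the difluoroethyl chain. Two bonds form, C5-C1 and C6-O7. The drawn product holds a four-membered ring with a carbonyl group, a bromine substituent and the difluoroethyl chain.

The forecaster reasoned that C6 should be strongly electrophilic, since it carries the carbonyl oxygen and is cumulated. It reasoned that C5 should be the place where negative character of partner A could sit during bond formation. It pictured O7 reaching toward C6 with its lone pairs, and it expected C1 to act as the electrophilic partner for C5. It expected the bromine on C5 to make partner A more electrophilic and to lower the barrier relative to the parent compound. It reasoned that the difluoroethyl chain should make O7 a poorer donor and C1 a better acceptor, and that the two effects would roughly offset. The forecaster argued that a neutral oxygen lone pair would have to attack a cumulated carbon with no Lewis acid to help. It guessed a value for the barrier on those grounds, counted in free energy from the complex of the two partners. It expected C6-O7 to be the shorter contact at the transition state and C5-C1 to stay long. The forecaster concluded that the transition state would be central overall, since C6-O7 would be substantially formed while C5-C1 would still be far from its product length.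

In the calculation, the path runs in one stage. The geometry of the saddle point comes next. The optimised structure has C5-C1 at 2.38 Å at the transition state. The forecast of 2.25 Å for C5-C1 is 0.13 Å shorter than the calculated value and counts as a hit. On the oxygen side the same structure has C6-O7 at 1.72 Å. The forecast of 1.85 Å for C6-O7 is 0.13 Å longer than the calculated value and counts as a hit. The ring of the product carries C5-C1 at 1.54 Å at the product end of the path and C6-O7 at 1.37 Å.

What does it cost to bring the two partners to the geometry of the saddle point? The level is ωB97M-V/def2-TZVP//B3LYP-D3(BJ)/def2-SVP in the gas phase and the energies are given in free energy (low modes after Grimme, 1 atm), unless something else is named; a barrier is counted from the complex of the two partners. The first item of that cost is the distortion of each partner. The electronic distortion energy of partner A at B3LYP-D3(BJ)/def2-SVP in the gas phase, 19.9 kcal/mol, is larger than that of partner B, 6.1 kcal/mol. Against that cost stands an electronic interaction energy of -11.3 kcal/mol between the two distorted partners at the transition state at B3LYP-D3(BJ)/def2-SVP in the gas phase. The orbitals of the two partners are a further item of the account. Partner A has the HOMO of partner A at -6.5 eV at B3LYP-D3(BJ)/def2-SVP and the LUMO of partner A at -2.3 eV at B3LYP-D3(BJ)/def2-SVP. Partner B has the HOMO of partner B at -7.3 eV at B3LYP-D3(BJ)/def2-SVP and the LUMO of partner B at -1.1 eV at B3LYP-D3(BJ)/def2-SVP. The gap from the HOMO of partner B to the LUMO of partner A at B3LYP-D3(BJ)/def2-SVP, 5.0 eV, is smaller than the gap from the HOMO of partner A to the LUMO of partner B at B3LYP-D3(BJ)/def2-SVP, 5.4 eV.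

Turning to the free-energy barrier, on the geometries optimised at B3LYP-D3(BJ)/def2-SVP, the saddle point's and those of the minima on both sides, the barrier in free energy (low modes after Grimme, 1 atm) above the complex of the two partners in the gas phase comes to 22.2 kcal/mol at B3LYP-D3(BJ)/def2-SVP, 23.2 kcal/mol at B3LYP/6-31G(d), 26.3 kcal/mol at M06-2X/def2-TZVP, 20.1 kcal/mol at PBE0-D3(BJ)/def2-TZVP and 25.7 kcal/mol at ωB97M-V/def2-TZVP. The blind forecast of 30.0 kcal/mol for the barrier in free energy (low modes after Grimme, 1 atm) above the complex of the two partners at ωB97M-V/def2-TZVP//B3LYP-D3(BJ)/def2-SVP in the gas phase lies 4.3 kcal/mol over the calculated value. The step as a whole carries a -27.9 kcal/mol reaction energy in free energy (low modes after Grimme, 1 atm) between the minima at the two ends of the path at ωB97M-V/def2-TZVP//B3LYP-D3(BJ)/def2-SVP in the gas phase.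

How far have the bonds come at the saddle point? The bond orders are of Wiberg's kind, in the IAO basis and the charges are IAO charges, at B3LYP-D3(BJ)/def2-SVP. The two new bonds stand at a bond order of 0.28 for C5-C1 at the transition state and a bond order of 0.48 for C6-O7. The two old multiple bonds of the partners stand at a bond order of 1.36 for C5-C6 and a bond order of 1.45 for C1-O7. Between the partners, partner B has given up 0.07 e of charge at the transition state, and partner A has taken up 0.07 e of charge at the transition state. In terms of progress, C5-C1 has made 28% of its change in bond order at the transition state, and C6-O7 has made 46% of its change in bond order. On average the two forming bonds stand at 37% of their change in bond order. The blind forecast that the transition state would be central does not hold: this is an early transition state.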